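Look at `c1ccc(CC[C:6]#[CH:8])cc1.C[S:5][OH:4]>>C[S@:5](/[CH:8]=[CH:6]/CCc1ccccc1)=[O:4]`: C6-H4 and C8-S5 have to be made, and O4-H4 has to be broken. The step drawn here, read from left to right, is a syn addition of a sulfenic acid to an alkyne over five centres, giving the vinyl sulfoxide. What are the two molecules? On the left you have an alkyne with a triple bond between C6 and C8, and a sulfenic acid, in which S5 carries a methyl group and O4, and O4 carries H4. What sits at the reacting atoms? C8 is the end of the alkyne and bears one hydrogen. C6 bears a two-carbon chain that ends in a phenyl ring. In the product, C6 bears the former H4 and the chain, C8 bears its hydrogen and S5, and the two carbons are joined by a double bond, with S5 and the chain on opposite sides of it. S5 now bears the methyl group, C8 and O4, and you see O4 drawn double to sulfur with no hydrogen on it. The drawing also gives S5 one definite configuration. On geometries from B3LYP-D3(BJ)/def2-SVP throughout: electronic energies in the gas phase, with barriers from the separated molecules. -6.4 kcal/mol: by so much this step's barrier moves from B3LYP/def2-SVP, 14.8 kcal/mol, to B3LYP-D3(BJ)/def2-SVP, 8.4 kcal/mol. In its class the 338 steps computed alike have a median move of -6.4 kcal/mol; eight of ten are found in the span from -9.1 kcal/mol to -5.1 kcal/mol: this step lies inside that span. For a next step computed alike, put the B3LYP-D3(BJ)/def2-SVP barrier at the B3LYP/def2-SVP barrier plus the class's median, allowance 2.7 kcal/mol: in the class itself that held for eight of ten or more of the steps. Before anything is added, this step's two barriers stand 6.4 kcal/mol apart; adding the median gives 8.4 kcal/mol and leaves 0.0 kcal/mol: within the allowance. This step belongs to the 338 steps counted. On the same geometries the more reliable ωB97M-V/def2-TZVP gives this step a barrier of 15.4 kcal/mol.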